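`N#C[C:7]1=[C:6](c2c(F)c(F)c(F)c(F)c2F)[C@@H:9]2O[C@H:1]1[CH:8]=[CH:2]2`

Two bonds have to break, C9-C6 and C1-C7, and between atoms that start apart no new bond forms. What else has to change? C7-C6, a double bond as drawn, rises to a triple bond. C9-C2 and C8-C1 gain double-bond character, and C2-C8, drawn double, drops to a single bond. The reactant is a bicycle: a six-membered carbon ring spanned by an oxygen bridge. For the pentafluorophenyl member the whole change is `N#C[C:7]1=[C:6](c2c(F)c(F)c(F)c(F)c2F)[C@@H:9]2O[C@H:1]1[CH:8]=[CH:2]2>>N#C[C:7]#[C:6]c1c(F)c(F)c(F)c(F)c1F.o1[cH:9][cH:2][cH:8][cH:1]1`, with the alkyne `N#CC#Cc1c(F)c(F)c(F)c(F)c1F` and furan `c1ccoc1` as the two products.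

All five members share this core: oxygen bridges C1 and C9, C7 carries a cyano group, and C6 carries an aryl ring. What has to be known next is where they differ. Only the ring on C6 varies. C6 belongs to the breaking bond C9-C6, and C1-C7 ends at the carbon with the cyano group. In `N#CC1=C(c2ccc(C#N)cc2)[C@@H]2C=C[C@H]1O2`, `N#CC1=C(c2ccc([N+](=O)[O-])cc2)[C@@H]2C=C[C@H]1O2` and `N#CC1=C(c2ccc(Br)cc2)[C@H]2C=C[C@@H]1O2`, the 4-cyanophenyl, 4-nitrophenyl and 4-bromophenyl members, that ring holds one substituent, on the carbon opposite the point of attachment. In `N#CC1=C(c2cc(F)cc(F)c2)[C@H]2C=C[C@@H]1O2`, the 3,5-difluorophenyl member, two fluorine atoms flank that opposite carbon. In `N#CC1=C(c2c(F)c(F)c(F)c(F)c2F)[C@H]2C=C[C@@H]1O2` fluorine stands on all five free ring carbons, including the two beside the point of attachment.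

So three questions are open. How high is the climb in each member? Does the group on C6 alter it? Does anything at the saddle point change from member to member along with it?

Unless something else is named, an energy here is an electronic energy at ωB97M-V/def2-TZVP on geometries from B3LYP-D3(BJ)/def2-SVP in the gas phase, and a barrier is counted from the reactant at its lowest located minimum. Two members side by side: the barrier in electronic energy above the reactant at its lowest located minimum at ωB97M-V/def2-TZVP//B3LYP-D3(BJ)/def2-SVP in the gas phase for the pentafluorophenyl member, 38.8 kcal/mol, and that for the 4-cyanophenyl member, 39.6 kcal/mol, are about the same. The next pair: the barrier in electronic energy above the reactant at its lowest located minimum at ωB97M-V/def2-TZVP//B3LYP-D3(BJ)/def2-SVP in the gas phase for the 4-nitrophenyl member, 40.0 kcal/mol, and that for the 4-bromophenyl member, 39.8 kcal/mol, are about the same. That leaves a barrier of 39.8 kcal/mol in electronic energy above the reactant at its lowest located minimum at ωB97M-V/def2-TZVP//B3LYP-D3(BJ)/def2-SVP in the gas phase for the 3,5-difluorophenyl member. Over all five, the calculation finds a range of 1.2 kcal/mol between the lowest and the highest value of the barrier in electronic energy above the reactant at its lowest located minimum at ωB97M-V/def2-TZVP//B3LYP-D3(BJ)/def2-SVP in the gas phase in the series. Beside it stands a range of 2.1 kcal/mol between the lowest and the highest value of the barrier in electronic energy above the reactant at its lowest located minimum at B3LYP-D3(BJ)/def2-SVP in the gas phase in the series.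

A sceptic takes the saddle point one quantity at a time, and the distances come to hand straight away. What is the length of C9-C6 there? In rising order of the length of C9-C6 at the transition state: the 3,5-difluorophenyl member, 2.06 Å, and the 4-bromophenyl member, 2.06 Å, and the 4-cyanophenyl member, 2.06 Å, and the 4-nitrophenyl member, 2.08 Å, about the same; the pentafluorophenyl member, 2.12 Å. And C1-C7, the other breaking bond? In rising order of the length of C1-C7 at the transition state: the 4-nitrophenyl member, 2.22 Å, and the pentafluorophenyl member, 2.22 Å, about the same; the 4-bromophenyl member, 2.26 Å, and the 3,5-difluorophenyl member, 2.27 Å, and the 4-cyanophenyl member, 2.27 Å, about the same.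

A distance is one measure of progress, and bond order is another. The bond orders are of Wiberg's kind, in the IAO basis, at B3LYP-D3(BJ)/def2-SVP. How far has each breaking bond come in the 4-nitrophenyl member? C9-C6 has made 55% of its change in bond order at the transition state of the 4-nitrophenyl member, and C1-C7 has made 64% of its change in bond order. And in the member with five fluorine atoms? C9-C6 has made 57% of its change in bond order at the transition state of the pentafluorophenyl member, and C1-C7 has made 64% of its change in bond order.

One question remains: where along the path does each saddle point stand? The transition state of the 4-nitrophenyl member is central, and the transition state of the pentafluorophenyl member is late. For the other three, the transition state of the 3,5-difluorophenyl member is late, the transition state of the 4-bromophenyl member is late, and the transition state of the 4-cyanophenyl member is late.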